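`C#C[CH2:8][NH:6][CH:2]=[O:5]`

Two bonds carry this step: O5-C8 forms and N6-C8 breaks. The starting material is `C#C[CH2:8][NH:6][CH:2]=[O:5]`, a formamide whose nitrogen N6 holds the propargyl methylene C8. In the product `[H]/[N:6]=[CH:2]/[O:5][CH2:8]C#C` that same methylene sits on the oxygen O5. The labelled equation `C#C[CH2:8][NH:6][CH:2]=[O:5]>>[H]/[N:6]=[CH:2]/[O:5][CH2:8]C#C` shows what the skeleton does around the move. C2-N6, drawn single in the amide, rises to a double bond. O5-C2, the carbonyl bond of the amide, drops to a single bond. The hydrogen on N6 stays where it is, and the alkyne end of the propargyl group takes no part in the drawn changes.

C8 has to pass from N6 to O5, and these two atoms are both bonded to C2. At the saddle point the reacting atoms O5, C2, N6 and C8 form a ring of four atoms. All structures along the path, the saddle point and the minima on both sides, were optimised at B3LYP-D3(BJ)/def2-SVP; the other levels are single points on those structures.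

A bench chemist reading such a result asks two plain things. How high is the climb for moving a carbon group across the amide in this way? And how far does the answer depend on the level at which the energy is evaluated? A word on conventions comes before any energy: unless something else is named, an energy here is an electronic energy at B3LYP-D3(BJ)/def2-SVP in the gas phase, and a barrier is counted from the minimum at the reactant end of the path.

For the climb at the geometry's own level, the calculation finds a barrier in electronic energy above the minimum at the reactant end of the path at B3LYP-D3(BJ)/def2-SVP in the gas phase that comes to 68.8 kcal/mol. For the imidate product set against the amide, it arrives at a reaction energy in electronic energy between the minima at the two ends of the path at B3LYP-D3(BJ)/def2-SVP in the gas phase that comes to 19.9 kcal/mol.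

Next in line is the same level with its dispersion term left off. Here the result is a barrier in electronic energy above the minimum at the reactant end of the path at B3LYP/def2-SVP//B3LYP-D3(BJ)/def2-SVP in the gas phase that comes to 69.5 kcal/mol. Set against the starting level, going from B3LYP-D3(BJ)/def2-SVP to B3LYP/def2-SVP//B3LYP-D3(BJ)/def2-SVP, in electronic energy in the gas phase, moves the barrier, counted from the minimum at the reactant end of the path, by 0.7 kcal/mol, which counts as about the same. The product side comes out as a reaction energy in electronic energy between the minima at the two ends of the path at B3LYP/def2-SVP//B3LYP-D3(BJ)/def2-SVP in the gas phase that comes to 19.9 kcal/mol.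

Then come the two levels with the triple-zeta basis set. What does each of them make of the same four-atom ring? One of them yields a barrier in electronic energy above the minimum at the reactant end of the path at M06-2X/def2-TZVP//B3LYP-D3(BJ)/def2-SVP in the gas phase that comes to 75.9 kcal/mol. As for the difference, going from B3LYP-D3(BJ)/def2-SVP to M06-2X/def2-TZVP//B3LYP-D3(BJ)/def2-SVP, in electronic energy in the gas phase, raises the barrier, counted from the minimum at the reactant end of the path, by 7.1 kcal/mol. Its value for the step as a whole is a reaction energy in electronic energy between the minima at the two ends of the path at M06-2X/def2-TZVP//B3LYP-D3(BJ)/def2-SVP in the gas phase that comes to 16.3 kcal/mol.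

The remaining level returns a barrier in electronic energy above the minimum at the reactant end of the path at ωB97M-V/def2-TZVP//B3LYP-D3(BJ)/def2-SVP in the gas phase that comes to 72.4 kcal/mol. For amide and imidate it has a reaction energy in electronic energy between the minima at the two ends of the path at ωB97M-V/def2-TZVP//B3LYP-D3(BJ)/def2-SVP in the gas phase that comes to 17.1 kcal/mol. Measured against the level of the geometry, going from B3LYP-D3(BJ)/def2-SVP to ωB97M-V/def2-TZVP//B3LYP-D3(BJ)/def2-SVP, in electronic energy in the gas phase, raises the barrier, counted from the minimum at the reactant end of the path, by 3.6 kcal/mol.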